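`c1coc(S[C:5]([O:7][CH2:3][CH:6]=[CH2:8])=[S:4])n1`

The step turns on S4-C8, which has to be made, and O7-C3, which has to be broken. The reaction as drawn is `c1coc(S[C:5]([O:7][CH2:3][CH:6]=[CH2:8])=[S:4])n1>>c1coc(S[C:5](=[O:7])[S:4][CH2:8][CH:6]=[CH2:3])n1`. As drawn, from left to right, this step is a concerted [3,3] rearrangement of an O-allylic thiono compound to the S-allylic thiolo compound.

Read from the left, the reactant `[CH2:8]=[CH:6][CH2:3][O:7][C:5](=[S:4])Sc1ncco1` has a central carbon, C5, with three neighbours: S4 by a double bond, O7 by a single bond, and a second sulfur atom that links C5 to a five-membered ring holding one oxygen and one nitrogen. O7 bears the three-carbon chain C3, C6, C8, with C3 as the methylene end joined to O7 and a double bond between C6 and C8. S4 and C8 share no bond in the reactant; they stand at the two ends of the open chain S4, C5, O7, C3, C6, C8. In the product `[CH2:3]=[CH:6][CH2:8][S:4][C:5](=[O:7])Sc1ncco1`, C5 keeps the second sulfur atom and its ring, and holds O7 by a double bond and S4 by a single bond, while S4 carries C8 and the double bond lies between C6 and C3. The drawing thus asks that C5-O7 rises to a double bond, S4-C5 drops to a single bond, C3-C6 rises to a double bond and C6-C8 drops to a single bond. C5 stays bonded to both O7 and S4 on both sides, so the allylic chain alone changes its point of attachment, from oxygen to sulfur.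

For the path itself, the level here is B3LYP-D3(BJ)/def2-SVP in the gas phase and the kind of energy electronic energy, save where another is named; a barrier is measured from the minimum at the reactant end of the path. The bond orders are of Wiberg's kind, in the IAO basis and the charges are IAO charges.

The atoms to watch on the climb are O7 with its partner C3, and S4 with its partner C8. 26% into the stretch of the path in which the bonds change, the electronic energy at B3LYP-D3(BJ)/def2-SVP in the gas phase stands at 21.4 kcal/mol above the minimum at the reactant end of the path; S4-C8 is 2.78 Å long (bond order 0.18), O7-C3 is 1.87 Å long (0.47).

Where does the transition state lie? The transition state comes at 32% of the stretch of the path in which the bonds change. The two forming and breaking bonds have made 40% of their change in bond order at the transition state, on average: by that measure (under 40% early, over 60% late) it is central; where it lies on the way, in per cent of the stretch, is another measure.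

How high is that saddle point? The climb to it comes to a barrier of 21.8 kcal/mol at B3LYP-D3(BJ)/def2-SVP in the gas phase, in electronic energy, above the minimum at the reactant end of the path. Beside this stands a barrier of 27.6 kcal/mol at ωB97M-V/def2-TZVP//B3LYP-D3(BJ)/def2-SVP in the gas phase, in electronic energy, above the minimum at the reactant end of the path. At the transition state the reacting atoms form a ring of six atoms, in the shape of a boat.

Do O7-C3 and S4-C8 change together, or one after the other? Along the path S4-C8 lags behind O7-C3. Where does each of them reach the midpoint of its change? O7-C3 reaches half of its change at 28% of the stretch of the path in which the bonds change, and S4-C8 reaches half of its change at 54% of that stretch. The path has a single stage.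

The same two bonds, O7-C3 and S4-C8, can now be read on the far side of the saddle point. 76% into the stretch of the path in which the bonds change, the electronic energy at B3LYP-D3(BJ)/def2-SVP in the gas phase stands at 10.4 kcal/mol above the minimum at the reactant end of the path; S4-C8 is 2.26 Å long (bond order 0.70), O7-C3 is 2.45 Å long (0.05). The point at 76% of that stretch is not the path's end: its energy stands 24.0 kcal/mol above the minimum at the product end of the path. The calculation gives a reaction energy of -13.6 kcal/mol at B3LYP-D3(BJ)/def2-SVP in the gas phase, in electronic energy, between the minima at the two ends of the path.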